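Question: which bonds change in each of the two ring closures drawn below, and what does the calculation find for each of them on the way from the reactant to the saddle point?

The first reaction is `N[C:3](=[O:10])[NH:8]C[N:14]=[CH2:2]>>N[C:3]1=[N:8]C[NH:14][CH2:2][O:10]1` and the second reaction is `C/[CH:1]=[CH:13]\[C:7](N)=[C:12](\C)O>>C[C@H:1]1[CH:13]=[C:7](N)[C@:12]1(C)O`.

The first reaction starts from one open-chain molecule, `N[C:3](=[O:10])[NH:8]C[N:14]=[CH2:2]`, a urea substituted on one nitrogen. Its carbonyl carbon C3 is doubly bonded to O10 and carries two nitrogens. One is a free amino group, which has no label and keeps all its bonds. The other is N8, which holds H8 and a methylene group. That methylene group leads on to N14, and N14 is doubly bonded to the terminal methylene carbon C2, an imine at the other end of the chain. Counting along the chain from O10 through C3, N8, the methylene carbon and N14 to C2 gives six atoms, and the two ends, O10 and C2, are the atoms that meet. Two bonds form: C2-O10 forms and closes the ring, and N14-H8 forms and puts the hydrogen on the former imine nitrogen. N8-H8 breaks, the one bond that does. N8-C3 rises to a double bond, C3-O10 drops to a single bond, and C2-N14 drops to a single bond. The product `N[C:3]1=[N:8]C[NH:14][CH2:2][O:10]1` is a six-membered ring made of O10, C3, N8, the methylene carbon, N14 and C2. Present at the end and absent at the start are an oxygen bridging C3 and C2 by two single bonds, a secondary amine at N14, and a carbon-nitrogen double bond inside the ring from C3 to N8. The carbonyl group, the imine and the hydrogen on N8 are gone. The amino group on C3 is carried along unchanged. At the saddle point the reacting atoms C3, O10, C2, N14, H8 and N8 form a ring of six atoms, with the hydrogen as one member of it.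

Each barrier is counted from the minimum at the reactant end of the path; all stand at ωB97M-V/def2-TZVP on geometries from B3LYP-D3(BJ)/def2-SVP in the gas phase. Temperature 298.15 K; zero-point and thermal terms from a frequency calculation at B3LYP-D3(BJ)/def2-SVP. From electronic energy to free energy, the first reaction's barrier in kcal/mol reads 50.0 (electronic energy), 47.0 (zero-point energy added), 46.6 (enthalpy), 47.8 (free energy, harmonic, 1 atm), 47.5 (free energy, low modes after Grimme, 1 M).

The second reaction also starts from one open-chain molecule, `C/[CH:1]=[CH:13]\[C:7](N)=[C:12](\C)O`, a diene with four substituents. C1 carries a methyl group and one hydrogen and is doubly bonded to C13, which carries one hydrogen. C13 is singly bonded to C7, which bears an amino group, and C7 is doubly bonded to C12, which bears a methyl group and a hydroxyl group. The chain C1, C13, C7, C12 has four carbons, and its ends C1 and C12 are the atoms that meet. One bond forms: C12-C1 forms and closes the ring. No bond breaks. C12-C7 drops to a single bond, C7-C13 rises to a double bond, and C13-C1 drops to a single bond. The product `C[C@H:1]1[CH:13]=[C:7](N)[C@:12]1(C)O` is a cyclobutene: a four-membered ring of C1, C13, C7 and C12 with its one double bond between C13 and C7. Present at the end and absent at the start are the ring itself and two stereocentres, C1 with its methyl group and hydrogen and C12 with its methyl and hydroxyl groups. The two double bonds of the diene are gone, replaced by one in the middle. The amino group now stands on a ring double bond, and the hydroxyl group stands on a saturated carbon. Every hydrogen remains on the atom that held it at the start. At the saddle point the reacting atoms C1, C13, C7 and C12 form a ring of four atoms, all carbons.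

The barrier of the second reaction, kind by kind, in kcal/mol: 50.5 (electronic energy), 48.8 (with zero-point energy), 48.5 (enthalpy), 49.4 (free energy, harmonic, 1 atm), 49.3 (free energy, low modes after Grimme, 1 M). Moving the standard state from 1 atm to 1 M leaves both free-energy barriers as they are: in each reaction one species goes in and one saddle point comes out. Apart from the standard state, the last step moves the first reaction's barrier by about -0.2 and the second's by about -0.1 kcal/mol: the low modes' treatment after Grimme.

Read off the drawings, the two reactions are alike in several points. Each takes an open chain and ties its ends into a ring. Each consumes two double bonds and leaves one in a new place. Each keeps a spectator amino group on an atom of that new double bond, and each ends with the same atoms it began with. They are unlike in others. The ring of the urea's product has six members, three of them heteroatoms, whereas the cyclobutene has four members, all carbon. The new ring bond joins carbon to oxygen in one case and carbon to carbon in the other. The urea's closure counts two bonds formed and one broken; the diene's counts one formed.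

By the lists of changing bonds, in the first reaction a hydrogen is among the atoms whose bonds form or break, in the second reaction none is; both start from one molecule and end as one. Between the closure to the six-membered ring and the closure to the four-membered ring, in electronic energy the two barriers lie within 1.0 kcal/mol of each other; in free energy (low modes after Grimme, 1 M) the second reaction's is the higher by 1.8 kcal/mol. For the hydrogen shift with ring closure and for the carbon-carbon ring closure in turn, the calculation finds that zero-point energy shifts the first reaction's barrier by -3.0 and the second reaction's by -1.7 kcal/mol; 1.3 kcal/mol lies between the two steps, and the lower one is the first reaction's. Counted off the drawings, the urea carries seven bonds to hydrogen and the diene eleven; above 2,500 cm-1 the first reaction has seven modes in the reactant and six at the saddle point, the second eleven and eleven; in both the first count equals the number of bonds to hydrogen atoms; in the first reaction one bond to hydrogen breaks, N8-H8, and one such mode is missing at the saddle point; in the second reaction none breaks and none is missing. Of the urea's bonds to hydrogen one is given up on the way, of the diene's all are kept, and of the two zero-point steps the modes above 2,500 cm-1 give -4.7 in the first reaction and -0.2 kcal/mol in the second, 4.5 kcal/mol apart, the lower in the first reaction; all other modes together give +1.7 in the first and -1.5 kcal/mol in the second. Across our pair, one ring closure carrying a hydrogen from nitrogen to nitrogen and one joining two carbons, the zero-point step is the lower where a hydrogen is among the atoms whose bonds form or break, as in 79 of 100 pairs of this kind. The modes above 2,500 cm-1 are the stretches of the bonds to hydrogen; in the first reaction the hydrogen whose bond breaks has no such stretch at the saddle point, and that stretch's zero-point energy comes off the barrier. For the urea, whose hydrogen passes from one nitrogen to another, the first reaction's zero-point step, -3.0 kcal/mol, lies between the first and the last tenth of the 276 reactions from one molecule, where a hydrogen goes from nitrogen to nitrogen: median -3.5, first and last tenth -4.4 and -2.5 kcal/mol. The diene closes its ring of four carbons with every hydrogen left in place, and the second reaction's zero-point step, -1.7 kcal/mol, lies between the first and the last tenth of the 2,894 reactions from one molecule with no hydrogen among the atoms whose bonds form or break, whose changing bonds close a ring of four: median -1.9, first and last tenth -3.3 and -0.8 kcal/mol.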